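Start with the drawing, `C=[C:9]1[CH-:8][C@@H:3](C)[N@@H+:4]1N>>C=[C:9](/[CH:8]=[CH:3]\C)[NH:4]N`: C3 carries a methyl group, N4 an amino group, and C9, two atoms along from C3, a methylene end. This step is classed by the bonds that change in it: a carbon-nitrogen bond breaks and a carbon-carbon single bond becomes a double bond; the other members are steps that start from one molecule, taken from a public data set and computed anew, that share this pattern. For the class it counts which bonds change and which of them share an atom, nothing else in the molecule; no member has more than 10 non-hydrogen atoms. What are you looking at on the left? It is a four-membered ring of N4, C3, C8 and C9, drawn as one molecule with two formal charges. N4 bears the positive charge and one hydrogen, and it is bonded to both C3 and C9. C8 bears the negative charge and one hydrogen, and it lies between C3 and C9. C3 has one hydrogen of its own, and both C3 and N4 are drawn as stereocentres. Which bond goes? N4-C3 breaks, and the ring opens. C8-C3 rises to a double bond. And what do you find on the right? You find an open chain with no formal charges. The new double bond joins C8 to C3, with the methyl group on C3 and C9 on C8 drawn cis across it. N4 is now neutral, and C9 is its one carbon neighbour. On geometries from B3LYP-D3(BJ)/def2-SVP throughout: electronic energies in the gas phase, with barriers from the minimum at the reactant end of the path. This step's barrier reads 11.4 kcal/mol at B3LYP/def2-SVP and 11.3 kcal/mol at B3LYP-D3(BJ)/def2-SVP, a move by -0.1 kcal/mol. Its class, 87 steps computed alike, has a median of +0.2 kcal/mol for that change, with eight of ten from -0.1 kcal/mol to +0.5 kcal/mol: this step lies at the lower edge of that span. In the median the class hardly moves, by +0.2 kcal/mol: what matters is the allowance; for a next step of this class computed alike, add the class's median to its barrier at B3LYP/def2-SVP and allow 0.3 kcal/mol either way for the barrier at B3LYP-D3(BJ)/def2-SVP: in the class itself that held for eight of ten or more of the steps. Taken as it is, this step's barrier at B3LYP/def2-SVP misses the one at B3LYP-D3(BJ)/def2-SVP by 0.1 kcal/mol; the class's median added gives a sum of 11.6 kcal/mol, 0.3 kcal/mol away: within the allowance; for this one step adding the median widens the miss. This step belongs to the 87 steps counted.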